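`Cl[C:1]1=[CH:5]C[CH:9]=[CH:7]1.N#C[CH:2]=[CH2:3]`

Let me start with the bonds. C5-C3 forms. C9-C2 forms. Those are the two new bonds, and each joins a carbon of one molecule to a carbon of the other. I write the whole change down as `Cl[C:1]1=[CH:5]C[CH:9]=[CH:7]1.N#C[CH:2]=[CH2:3]>>N#C[C@@H:2]1[C@@H:9]2C[C@@H:5]([C:1](Cl)=[CH:7]2)[CH2:3]1`.

Now the partners. The ring compound is `Cl[C:1]1=[CH:5]C[CH:9]=[CH:7]1`, a ring of five carbons with chlorine on C1. C1 is double-bonded to C5, and C9 is double-bonded to C7, with C1-C7 as the single bond between these two units. The other molecule is `N#C[CH:2]=[CH2:3]`, where C2 carries the cyano group and C3 is the methylene end.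

I follow the electrons through the drawing. C5-C1 drops to a single bond. C7-C9 drops to a single bond. C3-C2 drops to a single bond. C1-C7 rises to a double bond. The product is `N#C[C@@H:2]1[C@@H:9]2C[C@@H:5]([C:1](Cl)=[CH:7]2)[CH2:3]1`, a bicyclic frame in which chlorine still stands on C1 and the cyano group still stands on C2.

At the saddle point the reacting atoms C1, C5, C3, C2, C9 and C7 form a ring of six atoms, and the shape is exo. The saddle point and the minima on both sides were optimised at B3LYP-D3(BJ)/def2-SVP in the gas phase. Every other level named below is a single point on those structures.

What is open? How high is the barrier at the level of the geometries? What does each of the other levels give for it? What is the share of the dispersion term? I need a convention before any energy: energies are given in electronic energy at B3LYP-D3(BJ)/def2-SVP in the gas phase, unless something else is named, and a barrier is counted from the separated molecules.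

Barriers come now, one level after another. In the calculation, keeping the structures of the saddle point and of the minima on both sides as B3LYP-D3(BJ)/def2-SVP gave them, the barrier in electronic energy above the separated molecules in the gas phase is 7.6 kcal/mol at B3LYP-D3(BJ)/def2-SVP, 16.3 kcal/mol at B3LYP/def2-SVP, 9.6 kcal/mol at M06-2X/6-31G(d) and 12.6 kcal/mol at M06-2X/def2-TZVP.

Next I turn to the reaction energies, in the same order of levels. At the level of the geometries the step has a -29.6 kcal/mol reaction energy in electronic energy between the separate, relaxed molecules of the two sides at B3LYP-D3(BJ)/def2-SVP in the gas phase. Leaving the dispersion term out, I find a -21.7 kcal/mol reaction energy in electronic energy between the separate, relaxed molecules of the two sides at B3LYP/def2-SVP//B3LYP-D3(BJ)/def2-SVP in the gas phase. The third level brings a -35.7 kcal/mol reaction energy in electronic energy between the separate, relaxed molecules of the two sides at M06-2X/6-31G(d)//B3LYP-D3(BJ)/def2-SVP in the gas phase. The fourth level brings a -29.8 kcal/mol reaction energy in electronic energy between the separate, relaxed molecules of the two sides at M06-2X/def2-TZVP//B3LYP-D3(BJ)/def2-SVP in the gas phase.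

Now the shifts of the barrier. For the dispersion term: at B3LYP-D3(BJ)/def2-SVP, in electronic energy, the D3(BJ) dispersion term lowers the barrier, counted from the separated molecules, by 8.7 kcal/mol. For the third level, going from B3LYP-D3(BJ)/def2-SVP to M06-2X/6-31G(d)//B3LYP-D3(BJ)/def2-SVP, in electronic energy in the gas phase, raises the barrier, counted from the separated molecules, by 2.0 kcal/mol. For the fourth level, going from B3LYP-D3(BJ)/def2-SVP to M06-2X/def2-TZVP//B3LYP-D3(BJ)/def2-SVP, in electronic energy in the gas phase, raises the barrier, counted from the separated molecules, by 5.0 kcal/mol.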